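The ring to keep in view is the one the reacting atoms make at the saddle point, five atoms, in this step: `CN(C)C(=O)[CH:1]=[N+:3]=[N-:9].C/[CH:4]=[CH:2]/C=O>>CN(C)C(=O)[C@H:1]1[N:3]=[N:9][C@@H:2](C=O)[C@@H:4]1C`. Going round it: C1, N3, N9, C2, C4, then back to C1. Now the partners, one at a time. In `CN(C)C(=O)[CH:1]=[N+:3]=[N-:9]`, C1 carries one hydrogen and the dimethylamide group, attached through its carbonyl carbon, and a chain of three atoms runs C1, N3, N9, with a formal plus charge on N3 and a formal minus charge on N9. In `C/[CH:4]=[CH:2]/C=O`, C4 and C2 share the carbon-carbon double bond, drawn trans. C4 carries the methyl group and C2 carries the formyl group, so the two alkene carbons are distinct and the drawn connectivity has to be read with care. Read the product `C[C@H:4]1[C@H:2](C=O)[N:9]=[N:3][C@@H:1]1C(=O)N(C)C` from the two ends of the chain: C1 is now bonded to C4, the carbon with the methyl group, and N9 is now bonded to C2, the carbon with the formyl group. So two bonds form, C1-C4 and N9-C2, and they close the chain onto the alkene. C1-N3 drops to a single bond, and C4-C2 drops to a single bond. Walking the new skeleton, C1 has N3, C4, a hydrogen and the amide carbonyl carbon as neighbours. In the drawn product, N3 and N9 are neutral and joined by a double bond inside a five-membered ring. C1, C2 and C4 are three neighbouring stereocentres as drawn. All atoms of both partners are still there in the product, so this is a plain addition of one partner to the other. How high is the barrier for this step?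

Energies are electronic, at B3LYP-D3(BJ)/def2-SVP; the barrier is counted from the complex of the two partners; each number in a solvent rests on single points at the gas-phase geometries and is set against the gas phase; 0.5 kcal/mol or less counts as about the same. The calculation finds a barrier of 16.8 kcal/mol in the gas phase. The methyl group stays on C4 and the formyl group stays on C2 across the arrow. Acetonitrile lowers the barrier by 1.4 kcal/mol in the conductor-like model and lowers it by 1.3 kcal/mol in SMD. Toluene lowers the barrier by 0.7 kcal/mol in the conductor-like model and lowers it by 0.5 kcal/mol in SMD: the second counts as about the same as in the gas phase. C1 keeps its dimethylamide group across the arrow. In the conductor-like model the barrier comes out 0.7 kcal/mol lower in acetonitrile than in toluene. The charges are IAO charges. The labelled atoms are C1, the diazo carbon, N3 and N9, the inner and outer nitrogens of the chain, and C2 and C4, the two alkene carbons; at them C1-C4 and N9-C2 are the new bonds, and C1-N3 and C4-C2 each drop to a single bond. Signs aside, the labelled atoms bear 0.25 e less charge at the transition state than at the reactant end of the path. In every 100 steps computed alike whose labelled atoms bear over 0.10 e less charge, signs aside, at the transition state, acetonitrile in the conductor-like model lowers the barrier in 31, raises it in 33 and leaves it about the same in 36: this step belongs to the 31 with the lower barrier; in SMD acetonitrile lowers this step's barrier.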